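`Oc1ccc(/[CH:5]=[CH:6]/[O:4][CH2:2][CH:1]=[CH2:8])cc1`

Six atoms carry every change in this step: C5, C6, O4, C2, C1 and C8. In the reactant `Oc1ccc(/[CH:5]=[CH:6]/[O:4][CH2:2][CH:1]=[CH2:8])cc1` they form an open chain, from the carbon next to the hydroxyphenyl ring through the ether oxygen to the terminal methylene end. In the product `Oc1ccc([C@@H:5]([CH2:8][CH:1]=[CH2:2])[CH:6]=[O:4])cc1` the chain is cut at the oxygen and joined at its two ends. C5-C8 forms. O4-C2 breaks. C6-O4 rises to a double bond, the aldehyde of the product, and C2-C1 rises to a double bond as well. C5-C6 drops to a single bond, and C1-C8 drops to a single bond.

What does the saddle point look like? There the reacting atoms form a ring of six atoms, in a boat shape. The saddle point and the minima on both sides were optimised at B3LYP-D3(BJ)/def2-SVP; each other level named below is a single point on those structures.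

What has to be fixed before any height is quoted? The convention: energies are given in electronic energy at B3LYP-D3(BJ)/def2-SVP in the gas phase, unless something else is named, and a barrier is counted from the reactant at its lowest located minimum.

How far does the height of this one saddle point depend on the level that is named with it? Take the other basis set to begin with, then the other functional. For the basis set, going from B3LYP-D3(BJ)/def2-SVP to B3LYP-D3(BJ)/def2-TZVP//B3LYP-D3(BJ)/def2-SVP, in electronic energy in the gas phase, lowers the barrier, counted from the reactant at its lowest located minimum, by 1.9 kcal/mol. For the other functional, going from B3LYP-D3(BJ)/def2-SVP to PBE0-D3(BJ)/def2-SVP//B3LYP-D3(BJ)/def2-SVP, in electronic energy in the gas phase, raises the barrier, counted from the reactant at its lowest located minimum, by 3.6 kcal/mol.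

Which heights stand behind these two shifts? In the same order of levels, with the saddle point and the minima on both sides kept as optimised at B3LYP-D3(BJ)/def2-SVP, the barrier in electronic energy above the reactant at its lowest located minimum in the gas phase comes to 28.9 kcal/mol at B3LYP-D3(BJ)/def2-SVP, 27.0 kcal/mol at B3LYP-D3(BJ)/def2-TZVP and 32.5 kcal/mol at PBE0-D3(BJ)/def2-SVP.

And how much energy separates the two sides? At the geometry's own level the calculation finds a reaction energy in electronic energy between the separate, relaxed molecules of the two sides at B3LYP-D3(BJ)/def2-SVP in the gas phase that comes to -14.5 kcal/mol. The second level yields a reaction energy in electronic energy between the separate, relaxed molecules of the two sides at B3LYP-D3(BJ)/def2-TZVP//B3LYP-D3(BJ)/def2-SVP in the gas phase that comes to -14.6 kcal/mol. From the third level comes a reaction energy in electronic energy between the separate, relaxed molecules of the two sides at PBE0-D3(BJ)/def2-SVP//B3LYP-D3(BJ)/def2-SVP in the gas phase that comes to -15.8 kcal/mol.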